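Bonds to make and break, read off the labels in `C/[CH:8]=[N+:3](/C)[O-:7].COC(=O)[C:1](C(F)(F)F)=[O:2]>>COC(=O)[C@:1]1(C(F)(F)F)[O:7][N:3](C)[C@@H:8](C)[O:2]1`: C8-O2 forms, O7-C1 forms, C8-N3 drops to a single bond, and O2-C1 drops to a single bond. As drawn, from left to right, this step is a 1,3-dipolar cycloaddition of a nitrone to a carbonyl group.

Now each molecule on its own. The nitrone is `C/[CH:8]=[N+:3](/C)[O-:7]`. C8 is the carbon end of the dipole, double-bonded to N3, and it carries one hydrogen and one methyl group. N3 carries the formal plus charge and a methyl group of its own. O7, bonded to N3, carries the formal minus charge. So the chain O7, N3, C8 is the three-atom piece that goes into the new ring.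

The other molecule is `COC(=O)[C:1](C(F)(F)F)=[O:2]`. Its reacting unit is the ketone carbonyl, C1 double-bonded to O2. Besides O2, C1 carries two groups: a trifluoromethyl group and a methyl ester, attached through the ester's carbonyl carbon. There is no hydrogen on C1, and the ester's own carbonyl stands right next to the reacting one. That ester carbonyl is drawn the same on both sides of the arrow.

Note the pairing of the atoms: the nitrone oxygen O7 goes to the carbonyl carbon C1, and the carbonyl oxygen O2 goes to the nitrone carbon C8. Both new bonds are carbon-oxygen bonds, and each joins one molecule to the other.

The product is `COC(=O)[C@:1]1(C(F)(F)F)[O:7][N:3](C)[C@@H:8](C)[O:2]1`, with a five-membered ring running C1, O7, N3, C8, O2 and back to C1. The nitrogen-oxygen bond of the nitrone survives in that ring as a single bond, and the formal charges on N3 and O7 are gone. C1 now has four single bonds: to O2, to O7, to the trifluoromethyl group and to the ester. C8 also has four: to O2, to N3, to its methyl group and to its hydrogen. Both C1 and C8 are drawn as stereocentres. Nothing leaves, so every atom of both molecules ends up in the product. The transition state of this path has the endo shape, with the ester carbonyl s-cis to the reacting C1-O2 double bond.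

A bond's progress is the share made of its change in Wiberg bond order from end to end of the path; the energies, electronic, in the gas phase, at B3LYP-D3(BJ)/def2-SVP, count from the complex of the two partners. This step's barrier is 12.0 kcal/mol and its reaction energy -5.0 kcal/mol. The saddle point has C8-O2 at 1.98 Å (bond order 0.36) and O7-C1 at 1.75 Å (bond order 0.56). There the two forming bonds have come 47% of their way on the mean; in its class, 31 steps computed alike, the median is 47% and eight of ten lie between 44% and 49%: this step lies inside that span. Of these steps the half with a reaction energy of -6.6 kcal/mol or under has its saddle points at a median of 46%, the other half at 47%: within a point of each other: in this class the two halves do not part; this step is of the less downhill half. Three classes, computed alike and ordered by their median reaction energies, each with that median and, behind it, the median of how far the bonds have come at its saddle points: a 1,3-dipolar cycloaddition of a nitrone to an alkyne, 231 steps: -43.2 kcal/mol, 31%; a 1,3-dipolar cycloaddition of an azimine to an alkene, 212 steps: -29.1 kcal/mol, 38%; this step's class, 31 steps: -6.6 kcal/mol, 47%. Within 3 points of the median of this step's class: there lie eight of ten or more of its steps, and so much a next step of the class has to allow for. For steps of this kind the more reliable ωB97M-V/def2-TZVP puts the reaction energy about 7 kcal/mol lower than B3LYP-D3(BJ)/def2-SVP does, which would make it about -12 kcal/mol for this step. At ωB97M-V/def2-TZVP the median reaction energy for this step's class would be about -14 kcal/mol in place of -6.6 kcal/mol.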